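Notes on one small ring, `CCC[C@:1]1(CC)[CH2:6][C:2](=O)[O:5]1`. The ring holds C1, C6, C2 and O5, four atoms in all. C1 carries an ethyl and a propyl group and is bonded to the ring oxygen O5. C6 is a bare methylene between C1 and C2. C2 is the carbonyl carbon and is also bonded to O5, so the ring contains an ester group.

Two ways to open it, and each cuts an opposite pair of ring bonds. Loss of a ketene is `CCC[C@:1]1(CC)[CH2:6][C:2](=O)[O:5]1>>CCC[C:1](CC)=[O:5].O=[C:2]=[CH2:6]`: C6-C1 and O5-C2 break, leaving a ketone and ketene. Loss of carbon dioxide is `CCC[C@@:1]1(CC)[CH2:6][C:2](=O)[O:5]1>>CCC[C:1](CC)=[CH2:6].O=[C:2]=[O:5]`: C6-C2 and C1-O5 break, leaving an alkene and carbon dioxide. The reactants in these two drawings are mirror images, and either enantiomer can take either path.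

What could be judged from the drawing alone? The forecaster argued that the ethyl and propyl groups on C1 should hold the positive charge that would appear there as C1-O5 stretches. The forecaster expected that a carboxylate-like fragment would carry the negative charge on O5. On the ketene path the forecaster thought that the polarity would be inverted, and that the alkyl groups would give C1 no help. The forecaster reasoned that the high energy of the ketene would carry over to its transition state. The forecaster expected that the carbon dioxide path would have the lower barrier. Then the forecaster guessed a figure for the gap.

What follows is electronic energy at ωB97M-V/def2-TZVP on geometries from B3LYP-D3(BJ)/def2-SVP in the gas phase wherever nothing else is named, with each barrier counted from the reactant at its lowest located minimum. As to the ordering of the two barriers, the blind forecast that the loss of carbon dioxide path would have the lower barrier holds: the barrier in electronic energy above the reactant at its lowest located minimum at ωB97M-V/def2-TZVP//B3LYP-D3(BJ)/def2-SVP in the gas phase on the loss of carbon dioxide path, 37.4 kcal/mol, is lower than that on the loss of a ketene path, 55.7 kcal/mol. The blind forecast of 18.0 kcal/mol for the gap by which the loss of carbon dioxide path would lie below the other, both barriers taken in electronic energy above the reactant at its lowest located minimum at ωB97M-V/def2-TZVP//B3LYP-D3(BJ)/def2-SVP in the gas phase, came out 0.3 kcal/mol too small, which counts as a hit.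

Put side by side in the calculation, the barrier in electronic energy above the reactant at its lowest located minimum at ωB97M-V/def2-TZVP//B3LYP-D3(BJ)/def2-SVP in the gas phase of the loss of carbon dioxide path lies 18.3 kcal/mol below that of the loss of a ketene path, and the loss of carbon dioxide path is favoured over the loss of a ketene path, of the paths computed. A second pair of barriers sits beside these: the barrier in electronic energy above the reactant at its lowest located minimum at B3LYP-D3(BJ)/def2-SVP in the gas phase on the loss of a ketene path, 51.0 kcal/mol, is higher than that on the loss of carbon dioxide path, 32.6 kcal/mol. Now to the separated products: the reaction energy in electronic energy between the separate, relaxed molecules of the two sides at ωB97M-V/def2-TZVP//B3LYP-D3(BJ)/def2-SVP in the gas phase on the loss of carbon dioxide path, -4.3 kcal/mol, is lower than that on the loss of a ketene path, 28.5 kcal/mol.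

Next, inside the transition states. The charges are IAO charges and the bond orders are of Wiberg's kind, in the IAO basis, at B3LYP-D3(BJ)/def2-SVP. The transition state is central in both paths. How far have the breaking bonds come by then? The mean share of their change in bond order that the two breaking bonds have made at the transition state of the loss of a ketene path, 59%, and that at the transition state of the loss of carbon dioxide path, 60%, are about the same. The balance within each pair is a separate question: the synchronicity at the transition state of the loss of carbon dioxide path, 0.62, is smaller than that at the transition state of the loss of a ketene path, 0.83. And within the carbon dioxide path, which of its two breaking bonds has moved on? At the transition state of the loss of carbon dioxide path, C1-O5 is further along than C6-C2.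

Then the charges, going round the ring atom by atom. On the methylene carbon, the charge on C6 at the transition state of the loss of carbon dioxide path, -0.38 e, is more positive than that at the transition state of the loss of a ketene path, -0.48 e. On the carbonyl carbon, the charge on C2 at the transition state of the loss of carbon dioxide path, 0.57 e, is more positive than that at the transition state of the loss of a ketene path, 0.46 e. On the ring oxygen, the charge on O5 at the transition state of the loss of a ketene path, -0.39 e, is more positive than that at the transition state of the loss of carbon dioxide path, -0.55 e. On the carbon with the two alkyl groups, the charge on C1 at the transition state of the loss of a ketene path, 0.38 e, is more positive than that at the transition state of the loss of carbon dioxide path, 0.27 e. By these charges, the forecaster's guess of an inverted polarity on the ketene path does not hold: C1 is positive and O5 negative at both transition states.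

Does the charge on C1 at the transition state go along with the barrier?

In this pair the lower barrier in electronic energy above the reactant at its lowest located minimum at ωB97M-V/def2-TZVP//B3LYP-D3(BJ)/def2-SVP in the gas phase goes with the less positive charge on C1 at the transition state.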